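What has to be known before any energy is mentioned? Start with the drawn reaction of the 4-(trifluoromethyl)phenyl member, `C[B:6](C)[CH2:4][C:3](c1ccc(C(F)(F)F)cc1)=[O:2]>>C[B:6](C)[O:2][C:3](c1ccc(C(F)(F)F)cc1)=[CH2:4]`. B6 carries two methyl groups and is bonded to the methylene carbon C4. C4 is bonded to C3, and C3 carries the carbonyl oxygen O2 and the group that varies. All ten members share this chain, with the same labels on the reacting atoms. B6 has to leave C4 and reach O2: B6-O2 forms, B6-C4 breaks, C3-O2 drops to a single bond and C4-C3 rises to a double bond. The product, `[CH2:4]=[C:3]([O:2][B:6](C)C)c1ccc(C(F)(F)F)cc1`, has boron on oxygen and a terminal methylene on C3.

What differs, then? Only the group on C3, the carbon that links O2 and C4; nothing new appears on C4 or B6. Seven members join a benzene ring to C3, and the other three are the methyl member `CB(C)CC(C)=O`, the cyclopropyl member `CB(C)CC(=O)C1CC1` and the trifluoromethyl member `CB(C)CC(=O)C(F)(F)F`. Among the seven, the phenyl member `CB(C)CC(=O)c1ccccc1` bears hydrogen on every other ring position. The 4-methoxyphenyl member `COc1ccc(C(=O)CB(C)C)cc1`, the 4-acetylphenyl member `CB(C)CC(=O)c1ccc(C(C)=O)cc1` and the 4-(trifluoromethyl)phenyl member `CB(C)CC(=O)c1ccc(C(F)(F)F)cc1` each have one group on the ring carbon opposite the point of attachment. The 3,5-difluorophenyl member `CB(C)CC(=O)c1cc(F)cc(F)c1` has two fluorines, neither of them beside that point. The 2-methoxyphenyl member `COc1ccccc1C(=O)CB(C)C` and the pentafluorophenyl member `CB(C)CC(=O)c1c(F)c(F)c(F)c(F)c1F` have a group directly beside it.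

Does the kind of group on C3 change the height of the climb, and does the place of a group on the ring? Heights need a common ground: barriers are counted from the reactant at its lowest located minimum; unless something else is named they are given in electronic energy, in the gas phase, at ωB97M-V/def2-TZVP//B3LYP-D3(BJ)/def2-SVP. Begin with a ring member beside the methyl member: the barrier in electronic energy above the reactant at its lowest located minimum at ωB97M-V/def2-TZVP//B3LYP-D3(BJ)/def2-SVP in the gas phase for the 4-(trifluoromethyl)phenyl member, 8.9 kcal/mol, and that for the methyl member, 8.4 kcal/mol, are about the same. The next pair sets the cyclopropyl group against a ring with an acetyl group: the barrier in electronic energy above the reactant at its lowest located minimum at ωB97M-V/def2-TZVP//B3LYP-D3(BJ)/def2-SVP in the gas phase for the cyclopropyl member, 9.4 kcal/mol, and that for the 4-acetylphenyl member, 8.7 kcal/mol, are about the same. What of the 4-methoxyphenyl member against the phenyl member? The barrier in electronic energy above the reactant at its lowest located minimum at ωB97M-V/def2-TZVP//B3LYP-D3(BJ)/def2-SVP in the gas phase for the 4-methoxyphenyl member, 7.5 kcal/mol, and that for the phenyl member, 8.1 kcal/mol, are about the same. And a group beside the point of attachment, against two fluorines away from it? The barrier in electronic energy above the reactant at its lowest located minimum at ωB97M-V/def2-TZVP//B3LYP-D3(BJ)/def2-SVP in the gas phase for the 2-methoxyphenyl member, 12.0 kcal/mol, is higher than that for the 3,5-difluorophenyl member, 9.3 kcal/mol. Two members remain. The highest barrier in electronic energy above the reactant at its lowest located minimum at ωB97M-V/def2-TZVP//B3LYP-D3(BJ)/def2-SVP in the gas phase in the series is 15.5 kcal/mol, for the trifluoromethyl member. The pentafluorophenyl member comes out with an 11.5 kcal/mol barrier in electronic energy above the reactant at its lowest located minimum at ωB97M-V/def2-TZVP//B3LYP-D3(BJ)/def2-SVP in the gas phase for the pentafluorophenyl member. The spread is a range of 8.0 kcal/mol between the lowest and the highest value of the barrier in electronic energy above the reactant at its lowest located minimum at ωB97M-V/def2-TZVP//B3LYP-D3(BJ)/def2-SVP in the gas phase in the series.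

What changes from member to member along with that climb? One quantity at a time, and the distance from boron to oxygen at the transition state comes next. In the optimised structures, in rising order of the length of B6-O2 at the transition state: the 2-methoxyphenyl member, 1.55 Å, and the 4-methoxyphenyl member, 1.55 Å, and the cyclopropyl member, 1.55 Å, and the phenyl member, 1.56 Å, and the 3,5-difluorophenyl member, 1.57 Å, and the 4-(trifluoromethyl)phenyl member, 1.57 Å, and the 4-acetylphenyl member, 1.57 Å, and the methyl member, 1.57 Å, and the pentafluorophenyl member, 1.57 Å, about the same; the trifluoromethyl member, 1.63 Å.

What of the bond that is breaking? Taking the members in the groups drawn above, the structures have B6-C4 measuring 1.89 Å at the transition state of the methyl member, B6-C4 measuring 1.94 Å at the transition state of the cyclopropyl member and B6-C4 measuring 1.85 Å at the transition state of the trifluoromethyl member. The three with one group opposite the point of attachment have B6-C4 measuring 1.93 Å at the transition state of the 4-methoxyphenyl member, B6-C4 measuring 1.89 Å at the transition state of the 4-acetylphenyl member and B6-C4 measuring 1.89 Å at the transition state of the 4-(trifluoromethyl)phenyl member. The two other ring members away from that pattern of one group have B6-C4 measuring 1.91 Å at the transition state of the phenyl member and B6-C4 measuring 1.88 Å at the transition state of the 3,5-difluorophenyl member. The two with a group beside the point of attachment have B6-C4 measuring 1.91 Å at the transition state of the 2-methoxyphenyl member and B6-C4 measuring 1.88 Å at the transition state of the pentafluorophenyl member.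

Distances alone leave a gap, and the next question needs a measure of bonding: bond orders are Wiberg bond orders in the IAO basis, at B3LYP-D3(BJ)/def2-SVP. How far have B6-O2 and B6-C4 come at the transition state? The two forming and breaking bonds have made 46% of their change in bond order on average at the transition state of the trifluoromethyl member. For a second case, the two forming and breaking bonds have made 53% of their change in bond order on average at the transition state of the cyclopropyl member. Where does that point stand between reactant and product? The transition state is central in all ten members. How evenly do the bonds change? Computed values include a synchronicity of 0.82 at the transition state of the trifluoromethyl member and a synchronicity of 0.89 at the transition state of the cyclopropyl member. Which of the two bonds has come further in particular members? At the transition state of the trifluoromethyl member, B6-C4 is less advanced than B6-O2. Among the ring members, at the transition state of the pentafluorophenyl member, B6-O2 is further along than B6-C4.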